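`CO[C:3]1=[C:9](c2ccccn2)[CH2:7][N:4]=[N:8][CH2:2]1>>CO[C:3]([C:9](c1ccccn1)=[CH2:7])=[CH2:2].[N:4]#[N:8]`

`CO[C:3]1=[C:9](c2ncco2)[CH2:7][N:4]=[N:8][CH2:2]1>>CO[C:3]([C:9](c1ncco1)=[CH2:7])=[CH2:2].[N:4]#[N:8]`

Each of the two reactions drawn here, read from left to right, is a retro-Diels-Alder loss of dinitrogen from a 3,6-dihydropyridazine to a diene.

Both reactions share one ring skeleton: six atoms in the order C3, C9, C7, N4, N8, C2, with one double bond between C3 and C9 and another between N4 and N8. C7 and C2 are methylene carbons, each bonded to one ring nitrogen, and a methoxy group stands on C3. In both reactions C7-N4 and C2-N8 break, and no bond forms between atoms that were unbonded. C7-C9 rises to a double bond, C3-C2 rises to a double bond, N8-N4 rises to a triple bond, and C9-C3 drops to a single bond. The one group that is changed stands on C9: a six-membered pyridine ring in the 2-pyridyl member and a five-membered oxazole ring in the oxazol-2-yl member. Each ring is attached through a carbon bonded to its ring nitrogen, and in the oxazole ring that carbon also carries the ring oxygen. C9 itself keeps its three neighbours and loses no bond outright; it is directly bonded to C7, which loses its bond to N4. The products are dinitrogen, from N4 and N8, and an open-chain diene with methylene ends at C7 and C2, still carrying the methoxy group on C3 and the changed group on C9.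

No lower barrier is named where the two lie within 1.0 kcal/mol; electronic energy and the level B3LYP-D3(BJ)/def2-SVP hold for every barrier here; for either member a barrier is the height above the reactant at its lowest located minimum; no structure is optimised anew in the solvent model: the geometries are the gas-phase ones.

In the gas phase the calculation gives 10.5 kcal/mol for the 2-pyridyl member and 11.4 kcal/mol for the oxazol-2-yl member; at 0.9 kcal/mol apart the two are too close to call.

In a conductor-like polarizable continuum model of acetonitrile one finds a barrier of 13.0 kcal/mol for the 2-pyridyl member and of 11.5 kcal/mol for the oxazol-2-yl member; between the two lies a gap of 1.5 kcal/mol, the oxazol-2-yl member being the lower.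

Between the gas phase and the conductor-like model of acetonitrile the two barriers move by +2.5 kcal/mol (the 2-pyridyl member) and +0.1 kcal/mol (the oxazol-2-yl member); taken as the oxazol-2-yl member's barrier less the 2-pyridyl member's, the gap is +0.9 kcal/mol in the gas phase and -1.5 kcal/mol in the conductor-like model of acetonitrile, a move of 2.4 kcal/mol.

Across 315 counted pairs of 253 reactions in this class, a gap moves by 0.4 kcal/mol in the median where a barrier moves by 1.9 kcal/mol (sizes alone), and by 0.8 kcal/mol or less in eight pairs of ten; where the gap is called in the gas phase, in 144 pairs, the order holds in the conductor-like model of acetonitrile in 124, turns in 1 and is too close to call in 19; the count holds this pair too.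

If a further pair of this class is in question, the estimate of the gap in the conductor-like model of acetonitrile is the gap in the gas phase, to within 0.8 kcal/mol in eight cases of ten; a barrier by itself moves by 1.9 kcal/mol in the median, at least twice as far as a gap (0.4 kcal/mol); these numbers leave aside how near the continuum model comes to the truth.

Worked on this pair: a move of 2.4 kcal/mol, beyond the 0.8 kcal/mol that eight of ten keep; and an order that cannot be called in the gas phase is called in the conductor-like model of acetonitrile: the lower barrier is the oxazol-2-yl member's.

How often such an estimate holds was counted on some computed cases of the class; for further cases it may hold less often.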